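`C[N+:2](C)([O-:7])[CH2:8][C:5]#[C:4]c1ccccc1>>C[N:2](C)[O:7][C:4](c1ccccc1)=[C:5]=[CH2:8]`

`C[N+:2](C)([O-:7])[CH2:8][C:5]#[C:4]c1ccc(C#N)cc1>>C[N:2](C)[O:7][C:4](c1ccc(C#N)cc1)=[C:5]=[CH2:8]`

The two reactions shown share their class: either one, taken from left to right as drawn, is a [2,3] shift of propargylamine N-oxides to O-allenyl hydroxylamines.

The phenyl member and the 4-cyanophenyl member have one frame in common. On the left-hand side of each, the nitrogen N2 carries two methyl groups and a formal positive charge, and it is bonded to O7, which has a formal negative charge, and to the methylene carbon C8. C8 is attached to C5, and a triple bond joins C5 to C4, which bears the aryl ring. On the right-hand side of each, no atom has a formal charge: N2 is bonded to O7, O7 to C4, and C4, C5 and C8 form an allene chain that ends in a methylene group. The right-hand side has C4-O7 as a new bond, and C8-N2 is lost. C5-C8 rises to a double bond, and C4-C5, a triple bond on the left-hand side, is a double bond on the right-hand side. The one group that is changed is the aryl group on C4: the phenyl member has an unsubstituted phenyl ring there, and the 4-cyanophenyl member has a ring with a cyano group at the position opposite the ring carbon bonded to C4. On both sides of each reaction, the ring stands directly on C4, an atom whose bonds change. The cyano group sits further off, on neither such an atom nor one next to it.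

The four reaction energies are electronic energies, computed for the gas phase; right-hand side less left-hand side, taken between the reactant and the product, each at its lowest located minimum: that is either member's reaction energy; structures are not part of the comparison: reactants and products are those optimised at B3LYP-D3(BJ)/def2-SVP for both levels; which member has the lower, that is the more negative, reaction energy is said only for differences above 1.0 kcal/mol. At B3LYP/def2-SVP the reaction energy of the phenyl member is -19.4 kcal/mol and that of the 4-cyanophenyl member -21.2 kcal/mol: a difference of 1.8 kcal/mol, and the 4-cyanophenyl member lies lower. The reaction energies at B3LYP-D3(BJ)/def2-SVP are -18.9 kcal/mol (the phenyl member) and -20.7 kcal/mol (the 4-cyanophenyl member); the two differ by 1.8 kcal/mol, with the 4-cyanophenyl member the lower. The 4-cyanophenyl member's reaction energy less the phenyl member's equals the energy of an exchange on paper, in which the 4-cyanophenyl member's reaction runs forwards and the phenyl member's backwards. Between B3LYP/def2-SVP and B3LYP-D3(BJ)/def2-SVP the shifts in reaction energy are +0.5 kcal/mol for the phenyl member, +0.5 kcal/mol for the 4-cyanophenyl member; the difference is -1.8 kcal/mol both times: unchanged to the tenth. From 36 reactions of this class 46 pairs were formed and counted: one reaction energy shifts by 2.6 kcal/mol and a pair's difference by 0.3 kcal/mol (median sizes); in eight pairs out of ten the difference changes by 0.5 kcal/mol at most; a lower member is named at B3LYP/def2-SVP in 27 pairs; at B3LYP-D3(BJ)/def2-SVP that member stays lower in 25, gives way in none, and the call is too close in 2; this pair is one of the pairs counted for the class. On a further pair from this class, the difference at B3LYP/def2-SVP serves as the estimate at B3LYP-D3(BJ)/def2-SVP, to within 0.5 kcal/mol eight times out of ten; the lower member stays the lower in 25 of 27 pairs that can be ranked; a difference changes by 0.3 kcal/mol in the median, a reaction energy on its own shifts by 2.6 kcal/mol: at least twice as much; whether either level is right in itself, these counts do not say. The rule holds exactly here: the difference is the same to the tenth at both settings; the 4-cyanophenyl member stays the lower member, at B3LYP/def2-SVP and at B3LYP-D3(BJ)/def2-SVP.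

How often such an estimate holds was counted on some computed cases of the class; for further cases it may hold less often.

With the geometries unchanged, a better level, ωB97M-V/def2-TZVP, gives reaction energies of -12.8 kcal/mol for the phenyl member and -14.9 kcal/mol for the 4-cyanophenyl member.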